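`COc1cccc([C:7](=[O:2])/[CH:1]=[C:9](/C)[O:4][CH:8]=O)c1`

A methoxyphenyl ring sits on C7, next to the carbonyl oxygen O2. C9 carries a methyl group and the oxygen O4, and O4 carries the formyl carbon C8. C1 bears one hydrogen and links C7 to C9.

The step is drawn as `COc1cccc([C:7](=[O:2])/[CH:1]=[C:9](/C)[O:4][CH:8]=O)c1>>COc1cccc(/[C:7]([O:2][CH:8]=O)=[CH:1]/[C:9](C)=[O:4])c1`. The step drawn here, read from left to right, is a 1,5-shift of an acyl group between the two oxygens of an enol ester of a 1,3-dicarbonyl compound.

On the right of the arrow, C8 sits on O2 and the methyl group stands on the carbonyl carbon C9. O2-C8 forms and O4-C8 breaks. O2-C7 drops to a single bond and C1-C9 drops to a single bond, while C7-C1 rises to a double bond and C9-O4 rises to a double bond.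

What might one foresee from these structures alone? The forecaster reasoned that the two sides would be chemically similar, and it judged that the transition state would be central. It expected O2 to attack C8 first, and only then would O4-C8 lengthen decisively. The forecaster concluded that the path would show two stages within one barrier. The forecaster reasoned that C8 would pyramidalize in part, and that the conjugation of the backbone would be partly lost. It expected the new carbon-oxygen bond to pay some of that back early, and it guessed the barrier from that balance.

Now the path. What follows is electronic energy at B3LYP-D3(BJ)/def2-SVP in the gas phase wherever nothing else is named, with each barrier counted from the minimum at the reactant end of the path. By bond order is meant the Wiberg bond order in the IAO basis. For C8 and its two oxygens O2 and O4, 3% into the stretch of the path in which the bonds change, the electronic energy at B3LYP-D3(BJ)/def2-SVP in the gas phase stands at 1.6 kcal/mol above the minimum at the reactant end of the path; O2-C8 is 2.33 Å long (bond order 0.07), O4-C8 is 1.39 Å long (0.95).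

Where does the transition state lie on this stretch? The transition state lies at 54% of the stretch of the path in which the bonds change. As to its place, the blind forecast that the transition state would be central holds: judged by how far the bond changes have come, the transition state is central.

How high is that saddle point? The calculation gives a 10.2 kcal/mol barrier in electronic energy above the minimum at the reactant end of the path at B3LYP-D3(BJ)/def2-SVP in the gas phase. Beside it stands an 11.4 kcal/mol barrier in electronic energy above the minimum at the reactant end of the path at ωB97M-V/def2-TZVP//B3LYP-D3(BJ)/def2-SVP in the gas phase. On the height, the blind forecast of 28.0 kcal/mol for the barrier in electronic energy above the minimum at the reactant end of the path at B3LYP-D3(BJ)/def2-SVP in the gas phase lies 17.8 kcal/mol over the calculated value.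

Do O2-C8 and O4-C8 change together or one after the other? O2-C8 and O4-C8 are about equally far along at the transition state. O2-C8 reaches half of its change at 52% of the stretch of the path in which the bonds change, and O4-C8 reaches half of its change at 55% of that stretch. For the sequence, the blind forecast that O2-C8 would change before O4-C8 along the path stays open: the calculation does not settle it.

What shape does the whole path take? The forecast that the path would run in two stages does not hold: the path has a single stage.

Beyond the saddle point, for the same two bonds at C8, 75% into the stretch of the path in which the bonds change, the electronic energy at B3LYP-D3(BJ)/def2-SVP in the gas phase stands at 5.9 kcal/mol above the minimum at the reactant end of the path; O2-C8 is 1.46 Å long (bond order 0.82), O4-C8 is 2.00 Å long (0.22).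

The point at 75% of that stretch is not the path's end: its energy stands 5.7 kcal/mol above the minimum at the product end of the path. The step has a reaction energy in electronic energy between the minima at the two ends of the path at B3LYP-D3(BJ)/def2-SVP in the gas phase that comes to 0.2 kcal/mol.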